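Frontier orbitals to start with, and the two molecules need their names for that: partner A is `CC(=O)[C:6]#[N+:1][O-:8]`, which bears N1, C6 and O8, and partner B is `C[C:5](=[O:9])c1ncco1`, which bears C5 and O9. The calculation places the HOMO of partner A at -7.6 eV at B3LYP-D3(BJ)/def2-SVP and the LUMO of partner A at -2.3 eV at B3LYP-D3(BJ)/def2-SVP. Beside them come the HOMO of partner B at -7.3 eV at B3LYP-D3(BJ)/def2-SVP and the LUMO of partner B at -2.0 eV at B3LYP-D3(BJ)/def2-SVP. Which pairing of a filled and an empty orbital lies closer? The gap from the HOMO of partner A to the LUMO of partner B at B3LYP-D3(BJ)/def2-SVP, 5.7 eV, is larger than the gap from the HOMO of partner B to the LUMO of partner A at B3LYP-D3(BJ)/def2-SVP, 5.0 eV.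

Now the step as drawn: `CC(=O)[C:6]#[N+:1][O-:8].C[C:5](c1ncco1)=[O:9]>>CC(=O)[C:6]1=[N:1][O:8][C@@:5](C)(c2ncco2)[O:9]1`. The step drawn here, read from left to right, is a 1,3-dipolar cycloaddition of a nitrile oxide to a carbonyl group.

Reading the drawing: in partner A, C6 carries a triple bond to N1 and an acetyl group, N1 has the positive formal charge, and O8 has the negative one. In partner B, C5 carries the double bond to O9, a methyl group and a five-membered ring with one nitrogen and one oxygen. Two bonds form, C6-O9 and O8-C5. O9-C5 drops to a single bond, and C6-N1 is drawn double on the right. A ring of five atoms closes: C6, N1, O8, C5 and O9.

Open questions for the saddle point: how long are the new bonds, how far has each come, and does charge shift on the two carbons?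

The optimised structure has lengths of 1.89 Å for C6-O9 and 2.25 Å for O8-C5 at the transition state. For scale, the product has C6-O9 measuring 1.36 Å at the product end of the path and O8-C5 measuring 1.45 Å. A note on conventions: charges are IAO charges and bond orders are Wiberg bond orders in the IAO basis, at B3LYP-D3(BJ)/def2-SVP. The new bonds carry a bond order of 0.37 for C6-O9 at the transition state and a bond order of 0.23 for O8-C5. C6-O9 stands at 35% of its change in bond order, and O8-C5 stands at 25% of its change in bond order. On average the two forming bonds stand at 30% of their change in bond order. The bonds present from the start show a bond order of 2.02 for C6-N1, a bond order of 1.49 for O9-C5 and a bond order of 1.39 for N1-O8.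

On the charges, the carbon of partner A shows a charge of -0.05 e on C6 at the reactant end of the path and a charge of 0.11 e on C6 at the transition state. The carbon of partner B shows a charge of 0.37 e on C5 at the reactant end of the path and a charge of 0.34 e on C5 at the transition state.

Does the path pass through any stop between the two ends? Along the path the bonds change in one stage. And where does the saddle point lie between them? The saddle point is early.

Energies now, with the convention noted once: unless something else is named, an energy here is an electronic energy at ωB97M-V/def2-TZVP on geometries from B3LYP-D3(BJ)/def2-SVP in the gas phase, and a barrier is counted from the complex of the two partners. How high is the climb? The calculation gives a barrier in electronic energy above the complex of the two partners at ωB97M-V/def2-TZVP//B3LYP-D3(BJ)/def2-SVP in the gas phase that comes to 19.7 kcal/mol. And where does the step end? The closed ring comes out at a -27.1 kcal/mol reaction energy in electronic energy between the minima at the two ends of the path at ωB97M-V/def2-TZVP//B3LYP-D3(BJ)/def2-SVP in the gas phase.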